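Question: for the step `C/[CH:3]=[N+:2]1\CCC(=O)[N-:5]1.C[N:1]=[CH2:7]>>C[C@H:3]1[N:2]2CCC(=O)[N:5]2[N:1](C)[CH2:7]1`, which bonds change, what does the transition state look like, and how high is the barrier?

C3-C7 and N5-N1 have to form, and no bond breaks outright. C3-N2 drops to a single bond, and C7-N1 drops to a single bond. The step drawn here, read from left to right, is a 1,3-dipolar cycloaddition of an azomethine imine to an imine. This way round is one of two ways in which these two partners could add; calculation alone does not settle which way such partners take in an experiment.

Partner A is `C/[CH:3]=[N+:2]1\CCC(=O)[N-:5]1`, which bears N2, C3 and N5, and partner B is `[CH2:7]=[N:1]C`, which bears N1 and C7. C3 bears a methyl group, and N5 is bonded to the ring carbonyl group. N1 bears a methyl group, and C7 is a methylene end. The drawn product has two five-membered rings that share a nitrogen-nitrogen bond.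

The charges are IAO charges and the bond orders are of Wiberg's kind, in the IAO basis, at B3LYP-D3(BJ)/def2-SVP. Do the bonds change in one stretch or in two, and which new bond has come further at the saddle point? Along the path the bonds change in one stage. The optimised transition state, endo in shape, has 1.87 Å for C3-C7 and 2.40 Å for N5-N1 at the transition state. The finished bicycle has C3-C7 measuring 1.54 Å at the product end of the path and N5-N1 measuring 1.41 Å. In terms of bond order, C3-C7 has covered 57% of the way to its product bond order at the transition state, and N5-N1 has covered 26% of the way to its product bond order. Along the path N5-N1 lags behind C3-C7. Where between the two ends does this structure stand? On average the two forming bonds stand at 42% of their change in bond order at the transition state, and the saddle point is central.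

Which pairing of frontier orbitals has the narrower gap? The gap from the HOMO of partner A to the LUMO of partner B at B3LYP-D3(BJ)/def2-SVP, 5.6 eV, and the gap from the HOMO of partner B to the LUMO of partner A at B3LYP-D3(BJ)/def2-SVP, 5.4 eV, are about the same.

Energies are given in electronic energy at ωB97M-V/def2-TZVP//B3LYP-D3(BJ)/def2-SVP in the gas phase and a barrier is counted from the separated molecules, unless something else is named. How high is the climb to this saddle point? The calculation gives a 21.4 kcal/mol barrier in electronic energy above the separated molecules at ωB97M-V/def2-TZVP//B3LYP-D3(BJ)/def2-SVP in the gas phase. What does it cost to bend each partner into shape? The electronic distortion energy of partner B at B3LYP-D3(BJ)/def2-SVP in the gas phase, 15.7 kcal/mol, is smaller than that of partner A, 17.8 kcal/mol. Against this cost stands an electronic interaction energy of -18.7 kcal/mol between the two distorted partners at the transition state at B3LYP-D3(BJ)/def2-SVP in the gas phase.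

Where does the step end? The two sides are separated by a reaction energy of -18.0 kcal/mol in electronic energy between the separate, relaxed molecules of the two sides at ωB97M-V/def2-TZVP//B3LYP-D3(BJ)/def2-SVP in the gas phase.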